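What happens to the bonds in the step `COC(=O)[C:3]1=[CH:2][C@@H:10]2[O:1][C:4](=O)[C@H:8]1[CH:9]=[C:7]2C(C)=O>>COC(=O)[c:3]1[cH:2][cH:10][c:7](C(C)=O)[cH:9][cH:8]1.O=[C:4]=[O:1]`, and what barrier does it have? In the reactant the methyl ester group sits on C3, next to the bridgehead C8, and the acetyl group sits on C7, next to the bridgehead C10. C8 also bears the lactone carbonyl carbon C4, and C10 bears the lactone oxygen O1. The step drawn here, read from left to right, is a retro-Diels-Alder loss of carbon dioxide from the bicyclic adduct of a 2-pyrone and an alkyne. Three bridges of two atoms each join C8 and C10: one runs through C3 and C2, with the double bond C3-C2; another runs through C9 and C7, with the double bond C9-C7; the remaining one is the lactone bridge of C4 and O1. Two bonds break, C8-C4 and C10-O1, and the lactone bridge leaves as a molecule of carbon dioxide. In it O1-C4 rises to a double bond, and C4 now bears two doubly bonded oxygens and nothing else. The carbons C3, C2, C10, C7, C9 and C8 now make up a benzene ring, and each bridgehead carbon now bears its hydrogen and two ring neighbours. C8-C3, C8-C9, C2-C10 and C10-C7, drawn single in the reactant, gain double-bond character in that ring. C3-C2 and C9-C7, drawn double in the reactant, drop to bonds of the same ring. Counted from the reactant at its lowest located minimum: electronic energies, gas phase, geometries from B3LYP-D3(BJ)/def2-SVP throughout. At B3LYP-D3(BJ)/def2-SVP this step's barrier is 17.1 kcal/mol, at ωB97M-V/def2-TZVP 21.8 kcal/mol: a move by +4.7 kcal/mol. Of its class 357 steps are computed alike: for them that move has a median of +4.8 kcal/mol, and eight of ten lie between +4.3 kcal/mol and +5.3 kcal/mol: this step lies inside that span. For a next step of this class computed alike: add the class's median to the barrier at B3LYP-D3(BJ)/def2-SVP and allow for 0.5 kcal/mol: in eight of ten or more of these steps the sum lay that near the barrier at ωB97M-V/def2-TZVP. This step's own two misses: 4.7 kcal/mol with nothing added, 0.1 kcal/mol with the median added (21.9 kcal/mol against 21.8 kcal/mol); the second is within the allowance. This step is one of the 357 steps counted.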